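`C[C:2]#[CH:3].COC(=O)c1ccc([S:4][OH:7])cc1>>COC(=O)c1ccc([S@@:4](/[CH:3]=[CH:2]/C)=[O:7])cc1`

`C[C:2]#[CH:3].C1CC1[S:4][OH:7]>>C/[CH:2]=[CH:3]/[S@:4](C1CC1)=[O:7]`

Read from left to right, both reactions drawn here are of one class: each is a syn addition of a sulfenic acid to an alkyne over five centres, giving the vinyl sulfoxide.

The alkyne is the same in both the 4-(methoxycarbonyl)phenyl member and the cyclopropyl member: propyne, a three-carbon chain with a methyl group on C2 and a triple bond from C2 to the terminal carbon C3, which carries one hydrogen. The sulfenic acids are also built alike around the reacting atoms. Each has a sulfur, S4, bonded to one carbon group and to a hydroxyl oxygen, O7, whose hydrogen is H7.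

The bond changes read the same in both members: C3-S4 forms, C2-H7 forms, and O7-H7 breaks. The sulfur ends up on the terminal carbon, and the acid's hydrogen ends up on the carbon bearing the methyl group. The triple bond between C2 and C3 is drawn as a double bond in the product, and so is the single bond between S4 and O7.

The one group that differs stands on S4, directly on a reacting atom that takes on a new bond to C3. In the 4-(methoxycarbonyl)phenyl member, this group is a benzene ring joined to S4 through one ring carbon, with a methyl ester on the para ring carbon. The ester group itself lies further off, across the ring from the sulfur. In the cyclopropyl member, a cyclopropane ring is joined to S4 through one ring carbon.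

The products are the vinyl sulfoxides: S4 carries O7, its own group and the alkene carbon C3, while C2 carries the methyl group and the former H7.

No structure is optimised anew for either level: the geometries are those of B3LYP-D3(BJ)/def2-SVP; all barriers here are electronic energies in the gas phase; the two barriers have the same kind of zero: the separated molecules; a gap is called only where it is larger than 1.0 kcal/mol.

At M06-2X/def2-TZVP, the 4-(methoxycarbonyl)phenyl member has a barrier of 18.5 kcal/mol and the cyclopropyl member one of 19.2 kcal/mol, a gap of 0.7 kcal/mol: too close to call.

At ωB97M-V/def2-TZVP one finds a barrier of 17.4 kcal/mol for the 4-(methoxycarbonyl)phenyl member and of 19.0 kcal/mol for the cyclopropyl member, a gap of 1.6 kcal/mol with the 4-(methoxycarbonyl)phenyl member as the lower.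

With the change of level the 4-(methoxycarbonyl)phenyl member's barrier moves by -1.1 kcal/mol and the cyclopropyl member's by -0.2 kcal/mol; taken as the cyclopropyl member's barrier less the 4-(methoxycarbonyl)phenyl member's, the gap is +0.7 kcal/mol at M06-2X/def2-TZVP and +1.6 kcal/mol at ωB97M-V/def2-TZVP, a move of 0.9 kcal/mol.

Over 279 counted pairs, made of 200 reactions of this class, the same change of level moves a barrier by 0.7 kcal/mol in the median and a pair's gap by 0.2 kcal/mol, sizes without sign; eight of ten gaps move by 0.5 kcal/mol or less; among the 136 pairs with a called gap at M06-2X/def2-TZVP the order is the same at ωB97M-V/def2-TZVP for 125, the other way round for none and too close to call for 11; the count takes in this pair too.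

Turning to a further pair of the class, the estimate of the gap at ωB97M-V/def2-TZVP is the gap at M06-2X/def2-TZVP, to within 0.5 kcal/mol in eight cases of ten; a barrier by itself moves by 0.7 kcal/mol in the median, at least twice as far as a gap (0.2 kcal/mol); what is counted is what the change of level does to a pair's gap, not the error of either level.

The gap of this pair moves by 0.9 kcal/mol, which lies beyond the 0.5 kcal/mol that covers eight cases of ten; at M06-2X/def2-TZVP the two are too close to call; at ωB97M-V/def2-TZVP the 4-(methoxycarbonyl)phenyl member has the lower barrier.

How often such an estimate holds was counted on some computed cases of the class; for further cases it may hold less often.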